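`O=c1o[cH:8][cH:1][cH:7][cH:6]1.C[C:5](c1ccccc1)=[CH2:3]`

In the pyrone ring, a six-membered ring, C6 is bonded to the carbonyl carbon and C8 to the ring oxygen. On the alkene, C5 carries a methyl group and a phenyl ring, and C3 is a methylene end. The step as drawn is `O=c1o[cH:8][cH:1][cH:7][cH:6]1.C[C:5](c1ccccc1)=[CH2:3]>>C[C@@:5]1(c2ccccc2)[C@H:6]2C(=O)O[C@H:8]([CH:1]=[CH:7]2)[CH2:3]1`.

The step drawn here, read from left to right, is a Diels-Alder reaction of a 2-pyrone with an alkene.

Two bonds form: C6-C5 and C8-C3. C5-C3 drops to a single bond, C6-C7 and C1-C8 drop to single bonds, and C7-C1 rises to a double bond. In the product, three bridges of two atoms each join C6 to C8: the carbonyl carbon with the ring oxygen, C7 with C1, and C5 with C3. C5 now has four carbon neighbours: the methyl carbon, the phenyl carbon, C3 and C6.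

The saddle point and the minima on both sides were optimised at B3LYP-D3(BJ)/def2-SVP, and every other level here is a single point on those geometries. A chemist planning this reaction wants a number for the barrier, and three levels are on offer. What does the dispersion term do to it? What does the change to the other method do? How high is the barrier at each level?

Unless something else is named, barriers are counted from the separated molecules and given in electronic energy, in the gas phase, at B3LYP-D3(BJ)/def2-SVP.

Start with the dispersion term: at B3LYP-D3(BJ)/def2-SVP, in electronic energy, the D3(BJ) dispersion term lowers the barrier, counted from the separated molecules, by 12.4 kcal/mol. Turning to the second single-point level, from B3LYP-D3(BJ)/def2-SVP to PBE0-D3(BJ)/def2-SVP//B3LYP-D3(BJ)/def2-SVP the barrier, counted from the separated molecules, falls by 2.6 kcal/mol; both barriers are in electronic energy in the gas phase.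

As for the barriers themselves, one set of structures, the saddle point and the minima on both sides as optimised at B3LYP-D3(BJ)/def2-SVP, gives a barrier in electronic energy above the separated molecules in the gas phase of 13.5 kcal/mol at B3LYP-D3(BJ)/def2-SVP, 25.9 kcal/mol at B3LYP/def2-SVP and 10.9 kcal/mol at PBE0-D3(BJ)/def2-SVP.

The reaction energy is the remaining question, taken in the same order of levels. At the level of the geometry, the calculation gives a reaction energy of -21.2 kcal/mol at B3LYP-D3(BJ)/def2-SVP in the gas phase, in electronic energy, between the separate, relaxed molecules of the two sides. The two single-point levels come to a reaction energy of -9.6 kcal/mol at B3LYP/def2-SVP//B3LYP-D3(BJ)/def2-SVP in the gas phase, in electronic energy, between the separate, relaxed molecules of the two sides and a reaction energy of -31.4 kcal/mol at PBE0-D3(BJ)/def2-SVP//B3LYP-D3(BJ)/def2-SVP in the gas phase, in electronic energy, between the separate, relaxed molecules of the two sides.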